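`CC(C)C[C:7]1=[C:6](Cl)[C:3](=[O:5])[C:1](=[O:2])[O:8]1`

I begin with the drawing. The ring has five atoms: O8, C1, C3, C6 and C7. C1 carries the carbonyl oxygen O2, and C3 carries the carbonyl oxygen O5. C6 carries chlorine. C7 carries the group that varies: isobutyl in `CC(C)C[C:7]1=[C:6](Cl)[C:3](=[O:5])[C:1](=[O:2])[O:8]1`, 4-fluorophenyl in `O=C1OC(c2ccc(F)cc2)=C(Cl)C1=O`.

Now the bonds. O8-C1 breaks. C1-C3 breaks. C1 leaves with O2 as carbon monoxide. O8-C7 rises to a double bond, C6-C7 drops to a single bond, C3-C6 rises to a double bond, and C1-O2 rises to a triple bond. I fix the place of the change: the varied group sits on C7, and C7 is a reacting atom. It loses neither neighbour. Both of its ring bonds change order.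

What does that group do to the barrier? The forecaster reasoned that density would flow from the breaking O8-C1 bond back toward O8 and C7. The forecaster reasoned that an aryl group could conjugate with the forming ketone and spread the developing polarization into its ring. The forecaster judged the para fluorine a weak modulator. The forecaster expected the isobutyl group to neither help nor hinder much. The forecaster expected the 4-fluorophenyl member to have the lower barrier, and it guessed the gap as well.

Unless something else is named, an energy here is an electronic energy at ωB97M-V/def2-TZVP on geometries from B3LYP-D3(BJ)/def2-SVP in the gas phase, and a barrier is counted from the reactant at its lowest located minimum. On the direction, the blind forecast that the 4-fluorophenyl member would have the lower barrier does not hold: the barrier in electronic energy above the reactant at its lowest located minimum at ωB97M-V/def2-TZVP//B3LYP-D3(BJ)/def2-SVP in the gas phase for the isobutyl member, 31.4 kcal/mol, is lower than that for the 4-fluorophenyl member, 33.0 kcal/mol. The blind forecast of 1.5 kcal/mol for the gap by which the 4-fluorophenyl member would lie below the other, both barriers taken in electronic energy above the reactant at its lowest located minimum at ωB97M-V/def2-TZVP//B3LYP-D3(BJ)/def2-SVP in the gas phase, came out 3.1 kcal/mol too large. Member by member, the barrier in electronic energy above the reactant at its lowest located minimum at ωB97M-V/def2-TZVP//B3LYP-D3(BJ)/def2-SVP in the gas phase of the isobutyl member lies 1.6 kcal/mol below that of the 4-fluorophenyl member.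

I move to the transition states. The bond orders are of Wiberg's kind, in the IAO basis, at B3LYP-D3(BJ)/def2-SVP. The two breaking bonds are my next question, O8-C1 and then C1-C3. The two members are about the same in the mean share of their change in bond order that the two breaking bonds have made, the share of its change in bond order that O8-C1 has made, the share of its change in bond order that C1-C3 has made and the synchronicity, all at the transition state. Within the aryl member I can go one step on: at the transition state of the 4-fluorophenyl member, O8-C1 is further along than C1-C3. Where on the path do the saddle points stand? Here the transition state is late in both members.

Where does the step end? In the calculation, the reaction energy in electronic energy between the separate, relaxed molecules of the two sides at ωB97M-V/def2-TZVP//B3LYP-D3(BJ)/def2-SVP in the gas phase for the 4-fluorophenyl member, 20.5 kcal/mol, is higher than that for the isobutyl member, 19.3 kcal/mol.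

One pair of barriers remains, taken from the geometry calculation, and the barrier in electronic energy above the reactant at its lowest located minimum at B3LYP-D3(BJ)/def2-SVP in the gas phase for the 4-fluorophenyl member, 35.4 kcal/mol, is higher than that for the isobutyl member, 31.3 kcal/mol.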